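`CC[C:3](C)=[N+:7]=[N-:9].C/[CH:1]=[CH:4]\CC#N`

Let us look at the ring in which the bonds change, five atoms at the transition state, C3, N7, N9, C4 and C1, in the reaction we have on the board: `CC[C:3](C)=[N+:7]=[N-:9].C/[CH:1]=[CH:4]\CC#N>>CC[C@@:3]1(C)[N:7]=[N:9][C@@H:4](CC#N)[C@H:1]1C`.

As drawn, from left to right, this step is a 1,3-dipolar cycloaddition of a diazo compound to an alkene.

C3 carries a methyl and an ethyl group, and N9 is the terminal nitrogen of the diazo unit. On the alkene, C1 carries a methyl group and C4 a methylene that bears the cyano group. Two bonds form, C3-C1 and N9-C4. C1-C4 drops to a single bond, and C3-N7 drops to a single bond as well.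

Now we ask what number belongs to this saddle point. How high is the barrier? What does it become when we change the kind of energy, then the level, then the medium?

Before any number, our convention: unless the sentence names something else, read every energy as electronic energy at ωB97M-V/def2-TZVP on geometries from B3LYP-D3(BJ)/def2-SVP in the gas phase and every barrier as measured from the separated molecules.

On that footing the step carries an 11.0 kcal/mol barrier in electronic energy above the separated molecules at ωB97M-V/def2-TZVP//B3LYP-D3(BJ)/def2-SVP in the gas phase.

Let us keep the saddle point and change the kind of energy, one move at a time. Next on the board stands a 12.7 kcal/mol barrier in electronic energy with zero-point energy above the separated molecules at ωB97M-V/def2-TZVP//B3LYP-D3(BJ)/def2-SVP in the gas phase. Then we write an 11.8 kcal/mol barrier in enthalpy above the separated molecules at ωB97M-V/def2-TZVP//B3LYP-D3(BJ)/def2-SVP in the gas phase.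

The free energy of activation is the difference in Gibbs energy between the transition state and the reactants in their standard state, the quantity that enters the rate constant.

For this step the calculation has a 27.4 kcal/mol barrier in free energy (harmonic, 1 atm) above the separated molecules at ωB97M-V/def2-TZVP//B3LYP-D3(BJ)/def2-SVP in the gas phase. At the geometry's own level, going from electronic energy to free energy (harmonic, 1 atm) at B3LYP-D3(BJ)/def2-SVP in the gas phase raises the barrier, counted from the separated molecules, by 16.4 kcal/mol.

What about the low modes? We write down a 27.2 kcal/mol barrier in free energy (low modes after Grimme, 1 atm) above the separated molecules at ωB97M-V/def2-TZVP//B3LYP-D3(BJ)/def2-SVP in the gas phase.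

And the standard state? We set a 25.5 kcal/mol barrier in free energy (harmonic, 1 M) above the separated molecules at ωB97M-V/def2-TZVP//B3LYP-D3(BJ)/def2-SVP in the gas phase beside it. With both choices made, the step stands at a 25.3 kcal/mol barrier in free energy (low modes after Grimme, 1 M) above the separated molecules at ωB97M-V/def2-TZVP//B3LYP-D3(BJ)/def2-SVP in the gas phase.

Now we hold the geometries still and change the level. With the saddle point and the minima on both sides kept as optimised at B3LYP-D3(BJ)/def2-SVP, the barrier in electronic energy above the separated molecules in the gas phase comes to 7.2 kcal/mol at B3LYP-D3(BJ)/def2-SVP, 17.7 kcal/mol at B3LYP/6-31G(d), 12.5 kcal/mol at M06-2X/def2-TZVP, 10.1 kcal/mol at ωB97X-D/def2-SVP and 11.0 kcal/mol at ωB97M-V/def2-TZVP.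

How far does each stand from the geometry's own number? Let us take them one at a time.

Set against B3LYP-D3(BJ)/def2-SVP, B3LYP/6-31G(d)//B3LYP-D3(BJ)/def2-SVP raises the barrier, counted from the separated molecules, by 10.5 kcal/mol; both barriers are in electronic energy in the gas phase.

Next, set against B3LYP-D3(BJ)/def2-SVP, M06-2X/def2-TZVP//B3LYP-D3(BJ)/def2-SVP raises the barrier, counted from the separated molecules, by 5.3 kcal/mol; both barriers are in electronic energy in the gas phase.

Then, set against B3LYP-D3(BJ)/def2-SVP, ωB97X-D/def2-SVP//B3LYP-D3(BJ)/def2-SVP raises the barrier, counted from the separated molecules, by 2.9 kcal/mol; both barriers are in electronic energy in the gas phase.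

Last on our way through come the continuum models, two for each solvent. Going from the gas phase to a conductor-like polarizable continuum model of acetonitrile at B3LYP-D3(BJ)/def2-SVP, in electronic energy, raises the barrier, counted from the separated molecules, by 2.4 kcal/mol, and going from the gas phase to the SMD (solvation model based on density) continuum model of acetonitrile at B3LYP-D3(BJ)/def2-SVP, in electronic energy, raises the barrier, counted from the separated molecules, by 2.6 kcal/mol.

For the other solvent, going from the gas phase to a conductor-like polarizable continuum model of toluene at B3LYP-D3(BJ)/def2-SVP, in electronic energy, raises the barrier, counted from the separated molecules, by 1.3 kcal/mol, and going from the gas phase to the SMD (solvation model based on density) continuum model of toluene at B3LYP-D3(BJ)/def2-SVP, in electronic energy, raises the barrier, counted from the separated molecules, by 2.1 kcal/mol.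

Where does the step lead? The ring closes to `CC[C@@]1(C)N=N[C@@H](CC#N)[C@H]1C`.

The path shows a reaction energy that comes to -27.3 kcal/mol in electronic energy between the minima at the two ends of the path at B3LYP-D3(BJ)/def2-SVP in the gas phase.

It ends with a reaction energy that comes to -35.7 kcal/mol in electronic energy between the minima at the two ends of the path at ωB97M-V/def2-TZVP//B3LYP-D3(BJ)/def2-SVP in the gas phase.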